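`CC(=O)OCC[S:4]C.C1C[CH:7]([Cl:3])C1`

S4 carries a methyl group and a two-carbon chain that ends in the oxygen of an ester group. The second molecule holds a ring of four carbons. Its C7 bears Cl3 and has two ring neighbours.

As drawn, the two molecules go over as `CC(=O)OCC[S:4]C.C1C[CH:7]([Cl:3])C1>>CC(=O)OCC[S@@+:4](C)[CH:7]1CCC1.[Cl-:3]`. The S4-C7 bond forms and the C7-Cl3 bond breaks. The sulfur of the product carries a positive formal charge, and the chloride carries a negative one. As drawn, from left to right, this step is a bimolecular alkylation of a sulfide by an alkyl halide to a sulfonium salt.

How hard should the attack be? The forecaster reasoned that the ester group would pull mildly on S4. Displacement at a secondary carbon should go slower than at a primary one. The ring should also resist the wider angles wanted at C7 in the saddle point. The forecaster judged that chloride would be a moderate leaving group. The forecaster expected a barrier above that of a sulfide attacking a primary alkyl chloride.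

Where should the step end? The forecaster expected it to finish uphill of the separated reactants. It reasoned that a cation and a free anion formed from two neutral molecules would stay above them in electronic energy. It assumed that the ring would change little from chloride to sulfonium.

What follows is electronic energy at ωB97M-V/def2-TZVP on geometries from B3LYP-D3(BJ)/ma-def2-SVP (with p functions on hydrogen) in a conductor-like polarizable continuum model of acetonitrile wherever nothing else is named, with each barrier counted from the separated molecules; the geometries were optimised in that medium too.

How high is the saddle point? The calculation arrives at a barrier in electronic energy above the separated molecules at ωB97M-V/def2-TZVP//B3LYP-D3(BJ)/ma-def2-SVP (with p functions on hydrogen) in a conductor-like polarizable continuum model of acetonitrile that comes to 25.4 kcal/mol. The blind forecast of 28.0 kcal/mol for the barrier in electronic energy above the separated molecules at ωB97M-V/def2-TZVP//B3LYP-D3(BJ)/ma-def2-SVP (with p functions on hydrogen) in a conductor-like polarizable continuum model of acetonitrile lies 2.6 kcal/mol over the calculated value.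

What happens to that height in other kinds of energy? Adding zero-point energy leaves a barrier in electronic energy with zero-point energy above the separated molecules at ωB97M-V/def2-TZVP//B3LYP-D3(BJ)/ma-def2-SVP (with p functions on hydrogen) in a conductor-like polarizable continuum model of acetonitrile that comes to 25.1 kcal/mol. With enthalpy comes a barrier in enthalpy above the separated molecules at ωB97M-V/def2-TZVP//B3LYP-D3(BJ)/ma-def2-SVP (with p functions on hydrogen) in a conductor-like polarizable continuum model of acetonitrile that comes to 25.4 kcal/mol. Free energy opens a new scale, with a barrier in free energy (harmonic, 1 atm) above the separated molecules at ωB97M-V/def2-TZVP//B3LYP-D3(BJ)/ma-def2-SVP (with p functions on hydrogen) in a conductor-like polarizable continuum model of acetonitrile that comes to 38.0 kcal/mol. Going from electronic energy to free energy (harmonic, 1 atm) at B3LYP-D3(BJ)/ma-def2-SVP (with p functions on hydrogen) in a conductor-like polarizable continuum model of acetonitrile raises the barrier, counted from the separated molecules, by 12.6 kcal/mol. The treatment of low modes enters next, giving a barrier in free energy (low modes after Grimme, 1 atm) above the separated molecules at ωB97M-V/def2-TZVP//B3LYP-D3(BJ)/ma-def2-SVP (with p functions on hydrogen) in a conductor-like polarizable continuum model of acetonitrile that comes to 38.4 kcal/mol.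

A standard state is the reference concentration assigned to each dissolved species, given either as the pressure of an ideal gas or as moles per litre. The molar choice gives a barrier in free energy (harmonic, 1 M) above the separated molecules at ωB97M-V/def2-TZVP//B3LYP-D3(BJ)/ma-def2-SVP (with p functions on hydrogen) in a conductor-like polarizable continuum model of acetonitrile that comes to 36.1 kcal/mol. With the low modes treated as well, the calculation has a barrier in free energy (low modes after Grimme, 1 M) above the separated molecules at ωB97M-V/def2-TZVP//B3LYP-D3(BJ)/ma-def2-SVP (with p functions on hydrogen) in a conductor-like polarizable continuum model of acetonitrile that comes to 36.5 kcal/mol.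

What if the geometries stay and only the method for the energy changes? The barrier in electronic energy above the separated molecules in a conductor-like polarizable continuum model of acetonitrile, always with the saddle point and the minima on both sides as optimised at B3LYP-D3(BJ)/ma-def2-SVP (with p functions on hydrogen), comes to 16.0 kcal/mol at B3LYP-D3(BJ)/ma-def2-SVP (with p functions on hydrogen), 19.5 kcal/mol at B3LYP-D3(BJ)/def2-TZVP, 27.3 kcal/mol at M06-2X/def2-TZVP, 24.2 kcal/mol at PBE0-D3(BJ)/def2-TZVP and 25.4 kcal/mol at ωB97M-V/def2-TZVP.

Where does the step lead? The path ends with a reaction energy in electronic energy between the minima at the two ends of the path at ωB97M-V/def2-TZVP//B3LYP-D3(BJ)/ma-def2-SVP (with p functions on hydrogen) in a conductor-like polarizable continuum model of acetonitrile that comes to -3.5 kcal/mol. The geometry's own method has a reaction energy in electronic energy between the minima at the two ends of the path at B3LYP-D3(BJ)/ma-def2-SVP (with p functions on hydrogen) in a conductor-like polarizable continuum model of acetonitrile that comes to -6.8 kcal/mol. The separate molecules show a reaction energy in electronic energy between the separate, relaxed molecules of the two sides at ωB97M-V/def2-TZVP//B3LYP-D3(BJ)/ma-def2-SVP (with p functions on hydrogen) in a conductor-like polarizable continuum model of acetonitrile that comes to 1.4 kcal/mol. The blind forecast of 8.0 kcal/mol for the reaction energy in electronic energy between the separate, relaxed molecules of the two sides at ωB97M-V/def2-TZVP//B3LYP-D3(BJ)/ma-def2-SVP (with p functions on hydrogen) in a conductor-like polarizable continuum model of acetonitrile lies 6.6 kcal/mol over the calculated value.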